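Start with what sits at the reacting atoms, as drawn: `COC(=O)[c:8]1c(=O)o[cH:6][cH:4][cH:5]1.C/[CH:1]=[CH:7]/[N+](=O)[O-]>>COC(=O)[C@@:8]12C(=O)O[C@@H:6]([CH:4]=[CH:5]1)[C@H:7]([N+](=O)[O-])[C@H:1]2C`. Take the ring partner, `COC(=O)[c:8]1[cH:5][cH:4][cH:6]oc1=O`. C8 carries the methyl ester, and its ring neighbours are C5 and the lactone carbonyl carbon. C6 carries one hydrogen and is bonded directly to the ring oxygen. Between C8 and C6 lie C5 and C4, which carry one hydrogen each and no other group. Counting round the pyrone gives six ring atoms, five carbons and one oxygen, with the carbonyl oxygen outside the ring. The other partner is `C/[CH:1]=[CH:7]/[N+](=O)[O-]`, an alkene with two different ends. C1 carries a methyl group and one hydrogen. C7 carries a nitro group and one hydrogen, and in that group the nitrogen bears a formal positive charge and one oxygen a formal negative charge.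

The step drawn here, read from left to right, is a Diels-Alder reaction of a 2-pyrone with an alkene.

The part of the pyrone that reacts is the carbon chain C8, C5, C4, C6, and its two end atoms take up the two alkene carbons. C8-C1 forms and C6-C7 forms. These are the two new bonds, and no bond is drawn as breaking. The pairing can be read straight off the labels: C8, with its ester and the lactone carbonyl beside it, meets C1, with its methyl group, and C6, beside the ring oxygen, meets C7, with its nitro group. In the old ring, C8-C5 drops to a single bond and C4-C6 drops to a single bond, while C5-C4 rises to a double bond. In the alkene, C1-C7 drops to a single bond.

The product is `COC(=O)[C@:8]12[CH:5]=[CH:4][C@H:6](OC1=O)[C@H:7]([N+](=O)[O-])[C@H:1]2C`. C8 now has four carbon neighbours and no hydrogen: the ester carbon, the lactone carbonyl carbon, C5 and C1. C6 keeps its hydrogen and its ring oxygen and has C4 and C7 as carbon neighbours. C8 and C6 are linked three ways: through the lactone carbonyl carbon and ring oxygen, through C5 and C4, and through C1 and C7. The drawing marks four stereocentres, at C8, C6, C7 and C1.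

How far a bond has come means the share that it has made of its change in Wiberg bond order between the path's two ends; energies are electronic, at B3LYP-D3(BJ)/def2-SVP, in the gas phase, counted from the complex of the two partners. 24.8 kcal/mol is the barrier, -13.9 kcal/mol the reaction energy. At the saddle point C8-C1 measures 2.21 Å (bond order 0.38) and C6-C7 measures 2.16 Å (bond order 0.39). The 181 steps of its class, computed alike, have a median of 40% for how far the two forming bonds have come at the saddle point, and eight of ten lie between 37% and 43%; here it is 41% on the mean: this step lies inside that span. Cut in two at their median reaction energy, -14.4 kcal/mol, these steps stand so: the more downhill half has its saddle points at a median of 40%, the other half at 41%: within a point of each other: in this class the two halves do not part; this step is of the less downhill half. Beside two other classes computed alike, from the most downhill on, each with its median reaction energy and the median of how far the bonds have come at its saddle points: a 1,3-dipolar cycloaddition of a nitrile ylide to a nitrile, 37 steps: -58.2 kcal/mol, 23%; this step's class, 181 steps: -14.4 kcal/mol, 40%; a [2+2] cycloreversion of a beta-lactone to a ketene and a carbonyl compound, 167 steps: +25.3 kcal/mol, 62%. On a next step of this step's class allow for 3 points to either side of the class's median: eight of ten or more of its steps lie within that. On the same geometries the more reliable ωB97M-V/def2-TZVP gives this step a reaction energy of -22.6 kcal/mol. At ωB97M-V/def2-TZVP the median reaction energy for this step's class would be about -21 kcal/mol in place of -14.4 kcal/mol.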